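In `Br[C:2]#[N+:5][O-:1]` a bromine atom sits directly on C2, which is triply bonded to N5, and N5 in turn carries O1; N5 bears the formal positive charge and O1 the formal negative charge. In `COc1ccc(C[C:4]#[CH:8])cc1` the triple bond joins C4 and C8: C8 is the terminal carbon and carries one hydrogen, while C4 carries a methylene group that links it to a benzene ring, with a methoxy group para to that methylene group on the ring. The reaction as drawn is `Br[C:2]#[N+:5][O-:1].COc1ccc(C[C:4]#[CH:8])cc1>>COc1ccc(C[c:4]2[c:2](Br)[n:5][o:1][cH:8]2)cc1`. The step drawn here, read from left to right, is a 1,3-dipolar cycloaddition of a nitrile oxide to an alkyne.

The reacting atoms are C2, N5 and O1 of the first molecule and the two alkyne carbons, C4 and C8, of the second. Two bonds form, both between the molecules: C2-C4 joins the bromine-bearing carbon to the carbon that carries the methylene group, and O1-C8 joins the oxygen to the terminal carbon. The triple bond C2-N5 drops to a double bond, and the triple bond C4-C8 drops to a double bond. N5-O1 is drawn as a single bond on both sides, and the drawn product carries no formal charge on N5 or O1. At the saddle point C2, N5, O1, C8 and C4 form a ring of five atoms.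

The product `COc1ccc(C[c:4]2[cH:8][o:1][n:5][c:2]2Br)cc1` contains a new five-membered ring of three carbons, one nitrogen and one oxygen, in which C2 bears the bromine, C4 bears the methylene group with its methoxy-substituted benzene ring, and C8 bears its hydrogen.

Counted from the separated molecules; in this class two molecules meet at the saddle point; all at B3LYP-D3(BJ)/def2-SVP, geometries and harmonic frequencies too, as ideal gases at 298.15 K and 1 atm each. Added here are the changes in zero-point energy and thermal enthalpy and the entropy term, which is minus the temperature times the change in entropy. A correction of +13.2 kcal/mol leads from 6.5 kcal/mol in electronic energy to 19.7 kcal/mol in free energy. Two molecules become one unit at the saddle point, so free motion turns into vibration: the entropy term alone comes to +13.4 kcal/mol. 118 reactions counted for the class: a median correction of +13.4 kcal/mol, four in five between +11.8 kcal/mol and +15.2 kcal/mol; here it lies inside that range. What to try on a further reaction of the class: add 13.4 kcal/mol, allow a margin of 1.8 kcal/mol; at least four cases in five stayed inside that. 6.5 kcal/mol plus 13.4 kcal/mol makes 19.9 kcal/mol; computed: 19.7 kcal/mol; the gap, 0.2 kcal/mol, lies inside the margin.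

How often such an estimate holds was counted on some computed cases of the class; for further cases it may hold less often.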